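Which bonds have to be made and broken in `C[C:3](C[CH2:4][C:8](C)(C)[NH2:1])=[O:9]>>C[C:8](C)=[NH:1].C[C:3]1([OH:9])C[CH2:4]1`, and what does the calculation give for the barrier of this step and for a next one of its kind? The steps of one class all share one pattern of changing bonds between the same elements; in this step a carbon-carbon bond forms, a hydrogen-oxygen bond forms, a carbon-carbon bond breaks, a hydrogen-nitrogen bond breaks, a carbon-nitrogen single bond becomes a double bond and a carbon-oxygen double bond becomes a single bond; the members are steps that start from one molecule, taken from a public data set and computed anew. The sorting looks at the changing bonds and at which of them share an atom, at nothing beyond in the molecule; the members hold up to 10 non-hydrogen atoms. The bonds to be made are C4-C3 and O9-H1; those to be broken are C8-C4 and N1-H1. The reactant `C[C:3](=[O:9])C[CH2:4][C:8](C)(C)[NH2:1]` is an open-chain amino ketone. C3 is the carbonyl carbon, double-bonded to O9, and it bears a methyl group and a methylene group. That methylene group links C3 to C4, itself a methylene carbon, and C4 is bonded to C8. C8 bears two methyl groups and the amino group, whose nitrogen N1 carries H1 and a second hydrogen. At the saddle point the reacting atoms C3, C4, C8, N1, H1 and O9 form a ring of six atoms. C8-N1 rises to a double bond and C3-O9 drops to a single bond. One product, `C[C:8](C)=[NH:1]`, is an imine, with N1 double-bonded to C8 and bearing one hydrogen. In the other, `C[C:3]1([OH:9])C[CH2:4]1`, the new bond C4-C3 closes a three-membered carbon ring, and C3 bears a hydroxyl group made of O9 and the former H1. On geometries from B3LYP-D3(BJ)/def2-SVP throughout: electronic energies in the gas phase, with barriers from the minimum at the reactant end of the path. +1.8 kcal/mol: by so much this step's barrier moves from M06-2X/def2-TZVP, 67.8 kcal/mol, to ωB97M-V/def2-TZVP, 69.6 kcal/mol. The class's own record, 60 steps computed alike: a median move of +0.2 kcal/mol, eight of ten from -0.9 kcal/mol to +2.9 kcal/mol: this step lies inside that span. A small median move, +0.2 kcal/mol: the allowance is what to mind; what carries over to a next step computed alike is the barrier at M06-2X/def2-TZVP plus the class's median, with an allowance of 2.7 kcal/mol, as an estimate of the barrier at ωB97M-V/def2-TZVP: it held in eight of ten or more of these steps. With nothing added this step's barrier at M06-2X/def2-TZVP lies 1.8 kcal/mol from the one at ωB97M-V/def2-TZVP; the class's median brings it to 68.0 kcal/mol, which is 1.6 kcal/mol off: within the allowance. The 60 steps counted include this step.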